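Looking at `Fc1ccc([C@@H:8]2[CH:6]=[CH:2][CH2:5][N:1]=[N:4]2)cc1>>Fc1ccc(/[CH:8]=[CH:6]/[CH:2]=[CH2:5])cc1.[N:1]#[N:4]`, the forecaster thought of a ring that would throw out its two nitrogens as dinitrogen and leave a diene behind. The step drawn here, read from left to right, is a retro-Diels-Alder loss of dinitrogen from a 3,6-dihydropyridazine to a diene.

Start with the drawing. The ring has six atoms, which run C8, C6, C2, C5, N1, N4 and back to C8. C8 carries the para-fluorophenyl group and one hydrogen. C5 is a plain methylene. The two nitrogens are joined to each other by a double bond, and each holds one carbon: N4 holds C8 and N1 holds C5. C6 and C2 share the one carbon-carbon double bond of the ring. On the right of the arrow, C8-N4 and C5-N1 are lost, so two bonds break. N1-N4 rises to a triple bond and leaves as dinitrogen. C8-C6 and C2-C5 rise to double bonds, C6-C2 drops to a single bond, and the four carbons stay in one open chain with the aryl ring on its end.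

The forecaster reasoned that dinitrogen was an exceptionally good fragment to lose. It reasoned that the new diene would gain conjugation with the aryl ring. From these two points the forecaster concluded that the step should run strongly downhill. The forecaster argued that a step of that sort, taken in one move, should pass through an early transition state. Both breaking bonds should be only modestly stretched there, with the ring keeping much of its shape.

The two bonds should differ, in the forecaster's view. The forecaster reasoned that positive or radical character at C8 would spread into the aryl ring. C5 would have no such help, and the forecaster expected C8-N4 to stretch further than C5-N1, though both should be clearly on the way to breaking. A firm length was guessed for each of the two.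

The barrier came last. The forecaster reasoned that rings of this kind give up dinitrogen on fairly mild heating. It thought the aryl group at C8 should ease the climb somewhat against the unsubstituted parent, and a firm figure was guessed on those lines.

Now the calculation. The level is ωB97M-V/def2-TZVP//B3LYP-D3(BJ)/def2-SVP in the gas phase and the energies are given in free energy (harmonic, 1 M), unless something else is named; a barrier is counted from the reactant at its lowest located minimum.

How high is the climb? It comes out as a 7.3 kcal/mol barrier in free energy (harmonic, 1 M) above the reactant at its lowest located minimum at ωB97M-V/def2-TZVP//B3LYP-D3(BJ)/def2-SVP in the gas phase. The blind forecast of 27.0 kcal/mol for the barrier in free energy (harmonic, 1 M) above the reactant at its lowest located minimum at ωB97M-V/def2-TZVP//B3LYP-D3(BJ)/def2-SVP in the gas phase was 19.7 kcal/mol too high. Over the whole step the calculation gives a reaction energy of -54.2 kcal/mol in free energy (harmonic, 1 M) between the separate, relaxed molecules of the two sides at ωB97M-V/def2-TZVP//B3LYP-D3(BJ)/def2-SVP in the gas phase.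

Next come the two bonds that must break, taken one at a time. The bond at the aryl-bearing carbon is C8-N4. The optimised structures have C8-N4 measuring 1.52 Å at the reactant end of the path and C8-N4 measuring 1.91 Å at the transition state. The forecast of 2.25 Å for C8-N4 was 0.34 Å too long. The bond at the methylene carbon is C5-N1. The same structures have C5-N1 measuring 1.51 Å at the reactant end of the path and C5-N1 measuring 1.69 Å at the transition state. At this methylene end, the forecast of 1.95 Å for C5-N1 was 0.26 Å too long.

How far has each bond of the ring come by the top of the climb? The charges are IAO charges and the bond orders are of Wiberg's kind, in the IAO basis, at B3LYP-D3(BJ)/def2-SVP. Along the path the bonds change in one stage. The two carbon-nitrogen bonds show a bond order of 0.54 for C8-N4 at the transition state and a bond order of 0.71 for C5-N1. Along the four-carbon chain the calculation has a bond order of 1.24 for C8-C6, a bond order of 1.20 for C2-C5 and a bond order of 1.64 for C6-C2. Between the two nitrogens there is a bond order of 2.31 for N1-N4. C8-N4 stands at 42% of its change in bond order, and C5-N1 stands at 26% of its change in bond order. The two breaking bonds have made 34% of their change in bond order on average. The blind forecast that the transition state would be early holds: this is an early transition state.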